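The question is how the step `CCCC[N:6](C)C.C[CH2:3][F:4]>>CCCC[N+:6](C)(C)[CH2:3]C.[F-:4]` runs from its reactant end to its product end, and how high its barrier is.

N6 bears a butyl group and two methyl groups, and it has no formal charge as drawn. C3 is a methylene carbon that bears a methyl group and F4. Two bonds change: N6-C3 forms and C3-F4 breaks. On the right of the arrow N6 has a formal positive charge, and F4 stands alone as fluoride with a formal negative charge.

The step drawn here, read from left to right, is a Menshutkin reaction (an amine with an alkyl halide).

The forecaster reasoned that the strong carbon-fluorine bond would make fluoride a poor leaving group. It thought the neutral amine only a moderate nucleophile, and it expected the charge-separated product to add to the barrier. The forecaster pictured a transition state with the carbon-fluorine bond considerably stretched and the carbon-nitrogen bond still long, and it judged that state late. The forecaster expected the stretching of C3-F4 to set in before N6-C3 had shortened to anything like a bond. The whole event should run in one stage, with a single transition state and no intermediate.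

Energies are given in electronic energy at B3LYP-D3(BJ)/ma-def2-SVP (with p functions on hydrogen) in a conductor-like polarizable continuum model of acetonitrile, unless something else is named, and a barrier is counted from the complex of the two partners; the geometries were optimised in that medium too. By bond order is meant the Wiberg bond order in the IAO basis, by charge the IAO charge.

Where does the transition state lie? The transition state lies at 46% of the stretch of the path in which the bonds change. Looking at N6-C3 and C3-F4 there, at 46% of the stretch of the path in which the bonds change the electronic energy at B3LYP-D3(BJ)/ma-def2-SVP (with p functions on hydrogen) in a conductor-like polarizable continuum model of acetonitrile is 20.3 kcal/mol above the complex of the two partners, with N6-C3 at 2.15 Å (bond order 0.37), C3-F4 at 1.92 Å (0.36). For the position of this saddle point, the blind forecast that the transition state would be late does not hold: judged by how far the bond changes have come, the transition state is central.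

The climb to the saddle point comes out as a 20.3 kcal/mol barrier in electronic energy above the complex of the two partners at B3LYP-D3(BJ)/ma-def2-SVP (with p functions on hydrogen) in a conductor-like polarizable continuum model of acetonitrile. Beside it stands a 26.6 kcal/mol barrier in electronic energy above the complex of the two partners at ωB97M-V/def2-TZVP//B3LYP-D3(BJ)/ma-def2-SVP (with p functions on hydrogen) in a conductor-like polarizable continuum model of acetonitrile. The blind forecast of 30.0 kcal/mol for the barrier in electronic energy above the complex of the two partners at B3LYP-D3(BJ)/ma-def2-SVP (with p functions on hydrogen) in a conductor-like polarizable continuum model of acetonitrile lies 9.7 kcal/mol over the calculated value.

How far along the stretch does each bond reach the midpoint of its change? C3-F4 reaches half of its change at 40% of the stretch of the path in which the bonds change, and N6-C3 reaches half of its change at 54% of that stretch. As to the sequence, the blind forecast that C3-F4 would change before N6-C3 along the path has the numbers leaning in its favour: they put C3-F4 ahead, though not by enough on every measure for a firm call. The forecast that the path would run in one stage holds: the path runs in one stage.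

Turning again to N6-C3 and C3-F4, at 99% of the stretch of the path in which the bonds change the electronic energy at B3LYP-D3(BJ)/ma-def2-SVP (with p functions on hydrogen) in a conductor-like polarizable continuum model of acetonitrile is 1.6 kcal/mol above the complex of the two partners, with N6-C3 at 1.64 Å (bond order 0.84), C3-F4 at 2.43 Å (0.04).

At 99% of that stretch the path is not yet at its end: the energy there lies 11.8 kcal/mol above the minimum at the product end of the path. The calculation finds a reaction energy in electronic energy between the minima at the two ends of the path at B3LYP-D3(BJ)/ma-def2-SVP (with p functions on hydrogen) in a conductor-like polarizable continuum model of acetonitrile that comes to -10.2 kcal/mol.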